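Two bonds have to be made in `COC(=O)[N:3]=[N+:8]=[N-:9].CC(=O)[C:2](C)=[CH2:7]>>COC(=O)[N:3]1[N:8]=[N:9][C@:2](C)(C(C)=O)[CH2:7]1`: N3-C7 forms between the azide nitrogen that carries the methoxycarbonyl group and the methylene end of the alkene, and N9-C2 forms between the terminal nitrogen of the azide and the substituted alkene carbon. No bond breaks, while N3-N8 and C7-C2 each drop to a single bond. The azide is a chain of three nitrogens, N3, N8 and N9, drawn with a positive charge on N8 and a negative charge on N9. N3 is joined directly to the carbonyl carbon of the methoxycarbonyl group. The alkene partner is a small ketone: C2 bears a methyl group and an acetyl group, and C7 is a methylene end with two hydrogens. The product has a new ring of five atoms, running N3, N8, N9, C2, C7, and neither N8 nor N9 bears a formal charge any more. C2 now has four different neighbours and is a stereocentre, and C7 is a ring methylene.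

A card (a summary in numbers, counted over reactions of one class) of this reaction's class rests on 35 reactions that we have computed ourselves; each is, as drawn, a 1,3-dipolar cycloaddition of an azide to an alkene; they all pair an azide with 1,1-dicyanoethene or a 1,1-disubstituted alkene; where a reaction has more than one path, the card counts the one that bonds the substituted carbon of the alkene to the terminal nitrogen of the azide. The setting: electronic energy, ωB97M-V/def2-TZVP//B3LYP-D3(BJ)/def2-SVP, the gas phase; a barrier is measured from the separated molecules. Half of the card's barriers lie under 17.1 kcal/mol, half over it; the middle eight tenths reach from 15.1 kcal/mol to 22.0 kcal/mol. On its own members, one left out at a time, the card's estimate errs by 2.6 kcal/mol on the mean and stays within two kcal/mol for 51% of them. The estimate for this reaction is 16.9 kcal/mol: the median of the members beside it. This reaction's calculated barrier is 19.6 kcal/mol. Among the card's barriers this one lies inside the span that holds eight of ten. By 2.7 kcal/mol the estimate is too low: a miss about as large as the card's mean error, 2.6 kcal/mol. At the saddle point, for N3-C7 the card's middle eight tenths run from 1.92 Å to 2.16 Å, the card's estimate is 2.04 Å, the calculated length 2.09 Å; for N9-C2 the card's middle eight tenths run from 2.17 Å to 2.38 Å, the card's estimate is 2.25 Å, the calculated length 2.28 Å. N9-C2 is the longer of the two forming bonds in the card's estimate and in the calculation alike.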